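The molecule is drawn here: `Cn1c(=O)c2[nH]c[cH:3][c:1]2[c:5](-[c:9]2[c:8]([O:6][c:10]3ccccc3)ccc(C(N)=O)[cH:11]2)[cH:7]1`. Reading from the methyl group on the ring nitrogen, the six-membered pyridone ring carries a carbonyl group and shares an edge, which includes C1, with a five-membered pyrrole ring. H3 sits on the pyrrole carbon bonded to C1, and C7 touches the ring nitrogen. Past C1 the path reaches C5, which holds the single bond C9-C5 to a benzene ring. That ring carries a phenoxy group through O6 at C8, and a primary amide group stands on the ring carbon bonded to C11. No bond forms or breaks: this is the passage of two linked aromatic rings through a common plane. Around C9-C5, C1 belongs to a fused ring, C7 bears a hydrogen, C8 bears an ether oxygen and C11 bears a hydrogen. In the flat form C8 lines up with C7, and C11 with C1. A second flat form, C8 beside C1, was left out. The path in this account runs from the starting form through that single arrangement to the final form. The neural network potential OrbMol v2 yielded both energies and geometries.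

The forecaster read the moving bond as the axis of a crowded biaryl and took the chosen flat form to be the easier of the two arrangements, with the phenoxy oxygen O6 on the open side beside H7 and the bare C11 turning H11 towards H3 on the pyrrole ring. Two contacts seemed to build the barrier. H11 against H3 was judged a peri-like meeting of hydrogens, softened by the five-membered ring splaying its hydrogen outward, milder than in a naphthalene yet worse than an ordinary biphenyl contact. O6 against H7 looked tighter in distance, but H7 sat on C7 beside the ring nitrogen, carried some positive charge and made the contact partly attractive. The phenoxy ring was expected to swing out of the plane and add no bulk, while the angles at C5 and C9 could open a little. Conjugation across the bond was thought to return a small amount of energy at planarity, with the amide and pyridone groups as remote spectators. The forecaster settled on a barrier a few times that of plain biphenyl and on rings turned somewhat further apart than in biphenyl at the minimum.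

The potential aims to copy ωB97M-V in def2-TZVPD. The calculation begins with the geometry along the path. The twist about C9-C5 is about 55° in the starting form, 1° at the top of the barrier and about 45° in the final form. The guess of 55° for the twist at the start met the computed value. Barriers count from the starting minimum, as gas-phase electronic energy. The path crosses a saddle point 7.1 kcal/mol above the start. The path was followed from one initial conformer. The second minimum sits 1.6 kcal/mol above the first, and the profile gives 5.5 kcal/mol for the reverse step. The guess for the barrier, 5.5 kcal/mol, turned out 1.6 kcal/mol too low. Geometry at the saddle point completes the account. The torsion angle C8-C9-C5-C1 measures 180° at the top of the barrier. Where C8 passes C7, O6···H7 closes to 2.04 Å at the top of the barrier, and where C11 passes C1, H11···H3 closes to 1.74 Å at the top of the barrier. The guess that O6···H7 would be the tighter contact in distance did not hold. The angle C9-C5-C7 is 122° in the starting form, 121° at the top of the barrier and 122° in the final form. A turn about C8-O6 comes with the motion.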